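Two rings meet at the moving bond: a dichlorophenyl ring on one side and a triazole on the other, and that triazole also carries a second dichlorophenyl ring and, on a ring nitrogen, a methylene leading to a butyl ester. Here is the molecule: `C(C)CCOC(Cn1[c:1]([c:7]([n:5]n1)-[c:9]1[c:2]([Cl:8])cc(Cl)c[cH:4]1)-[c:3]1ccc(cc1Cl)Cl)=O`. No bond forms or breaks: this is the passage of two joined aromatic rings through one plane. Reading the drawing, the ring holding C9 spins as a unit against the triazole, while the ester arm and the other dichlorophenyl ring ride along on the triazole side. The source of the coordinates and energies is a neural network potential named OrbMol v2. First job: read off the ring atoms at both ends of the turning bond. Of the four atoms beside the axis, C2 bears a chlorine, C4 bears a hydrogen, C1 bears an aryl ring and N5 is bare. That leaves some questions for my notes. Which pairs meet in the plane, and how near do they get? How far does the twist travel? Does the bond C9-C7 stretch on the way, and does the angle at C7 give? What does the passage cost, and does the end sit higher than the start? Going through the plane brings C2 past N5 and C4 past C1. Where C2 passes N5, the nearest approach is Cl8···N5 at 2.92 Å, and where C4 passes C1, H4···C3 closes to 2.37 Å in the transition structure. The twist about C9-C7 runs from about 85° at the start to 5° at the saddle and to about 60° at the end. At the saddle point the torsion C2-C9-C7-C1 comes to -175°. At the saddle point C9-C7 reads 1.48 Å; it is 1.47 Å at the start and 1.47 Å at the end. The angle C9-C7-N5 is 124° at all three points. The potential was trained to match ωB97M-V with def2-TZVPD. Now on to the energy profile along this one turn. Counting starts at the first minimum, in gas-phase electronic energy, unless said otherwise. The passage through the plane takes a climb of 5.3 kcal/mol in electronic energy to the saddle point and carries 5.9 kcal/mol as the free energy of activation at 298 K (low modes after Grimme). The path began from a single initial conformer. The end lies 1.7 kcal/mol above the start in electronic energy. In free energy at 298 K the end lies at 1.6 kcal/mol against the start. From there the molecule faces a barrier of 3.6 kcal/mol in electronic energy for the way back. The passage with C2 facing C1 was not computed.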